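`C[C:9]([CH3:2])=[C:7](C)[CH-:1][N+:3]#[C:4]c1ccc(Br)cc1`

H2-C4 is the bond to be made and H2-C2 the bond to be broken in `C[C:9]([CH3:2])=[C:7](C)[CH-:1][N+:3]#[C:4]c1ccc(Br)cc1>>C[C:9](=[CH2:2])/[C:7](C)=[CH:1]\[N:3]=[CH:4]\c1ccc(Br)cc1`.

The step drawn here, read from left to right, is a [1,6] shift of hydrogen from a methyl group, cis to the dipole on the far carbon of the vinyl group, to the nitrile carbon of a C-vinyl nitrile ylide, giving a 2-azatriene.

What is the reactant? It is a neutral molecule drawn with two formal charges: minus on C1 and plus on N3. C1 bears one hydrogen and is joined by single bonds to N3 and C7. N3 is joined to C4 by a triple bond, and C4 carries a para-bromophenyl ring.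

What stands on the vinyl part? C7 carries a methyl group and is double-bonded to C9. C9 carries two methyl groups, and the carbon of one of them is C2, which holds H2 among its three hydrogens.

Which atoms lie between the two ends of the shift? The chain runs C2, C9, C7, C1, N3, C4: six atoms, with H2 on C2 at one end in the reactant and on C4 at the other end in the product.

Which bonds of the chain change as drawn? C2-C9 rises to a double bond, C9-C7 drops to a single bond, and C7-C1 rises to a double bond. The triple bond between N3 and C4 is drawn as a double bond in the product.

What is new at the two ends? C2 is now a terminal methylene carbon, C4 bears the former H2 beside its ring, and the product carries no formal charges.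

Measured from the reactant at its lowest located minimum, the two barriers share one level, B3LYP-D3(BJ)/def2-SVP in the gas phase, which also gave geometries and harmonic frequencies; in this class one molecule passes through the saddle point. At absolute zero the vibrations still hold energy, the zero-point energy; its change up to the saddle point corrects the electronic barrier. With zero-point energy the barrier of this step reads 9.2 kcal/mol, in electronic energy 11.5 kcal/mol: they differ by the correction, -2.3 kcal/mol. Four in five corrections among 166 counted steps of this class fall between -2.5 kcal/mol and -2.0 kcal/mol; the median is -2.2 kcal/mol; the step told here lies inside that range. Expect a further step's barrier with zero-point energy to be its electronic barrier less 2.2 kcal/mol, with a margin of 0.3 kcal/mol, as in at least four of five counted steps of the class. Here: 11.5 kcal/mol less 2.2 kcal/mol leaves 9.3 kcal/mol, against 9.2 kcal/mol computed: 0.1 kcal/mol apart, inside the margin.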